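The bonds to be made and broken are read from their atom labels in `[CH2:7]=[N+:8]=[N-:9].[CH2:1]=[S:3]>>[CH2:7]1[N:8]=[N:9][CH2:1][S:3]1`. The step drawn here, read from left to right, is a 1,3-dipolar cycloaddition of a diazo compound to a thiocarbonyl group. On the left stand two molecules: diazomethane, a chain of C7, N8 and N9 with a formal positive charge on N8 and a formal negative charge on N9, and thioformaldehyde, in which C1 is double-bonded to S3. On the right stands one molecule, a neutral five-membered ring with its atoms in the order C7, N8, N9, C1, S3. Two bonds form, C7-S3 and N9-C1. No atom leaves either partner, and no bond is lost outright. C7-N8 drops to a single bond, and S3-C1 drops to a single bond as well. The formal charges of N8 and N9 are gone on the product side. C7 and C1 each carry two hydrogens as their sole substituents. Both levels are run on one set of geometries, from B3LYP-D3(BJ)/def2-SVP; electronic energies in the gas phase are used throughout; reaction energies are differences between the separate, relaxed molecules of the two sides. For this step the calculation gives a reaction energy of -39.1 kcal/mol at M06-2X/def2-TZVP and of -41.0 kcal/mol at ωB97M-V/def2-TZVP, a shift of -1.9 kcal/mol. Within the class, over 71 counted steps, the median shift is -3.3 kcal/mol, with eight of ten between -4.0 kcal/mol and -2.6 kcal/mol; among those counted, this step lies over that span. Given a further step of the class, its reaction energy at M06-2X/def2-TZVP less 3.3 kcal/mol stands for the one at ωB97M-V/def2-TZVP, usually to within 0.7 kcal/mol (how far that span reaches from its median); such a margin covers the move from one level to the other and says nothing of the error left at the second. Worked on this step, -39.1 kcal/mol less 3.3 kcal/mol makes -42.4 kcal/mol; the calculation at ωB97M-V/def2-TZVP has -41.0 kcal/mol; the difference, 1.4 kcal/mol, is outside the margin.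

How often such an estimate holds was counted on some computed cases of the class; for further cases it may hold less often.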